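The forecaster saw the drawn structures, the bonds that change, the level and the medium, and it saw no number of the calculation. The reaction as drawn is `C1C=C(c2c(Br)c[n:2]cn2)CSC=1C1SCC=CC=1.[CH3:6][Br:5]>>c1c(c(C2=CC=C(SC2)C2=CC=CCS2)nc[n+:2]1[CH3:6])Br.[Br-:5]`. In kind, the step is an SN2 attack on an alkyl halide by a pyridine-type ring nitrogen.

N2 sits in a six-membered ring that holds a second ring nitrogen. That ring also carries a bromine and a chain of two six-membered sulfur rings. C6 is the methyl carbon of the bromomethane, bonded to Br5. The N2-C6 bond forms and the C6-Br5 bond breaks. Two neutral reactants give a ring cation with a methyl group on N2, and a bromide ion.

The forecaster reasoned that nothing would stabilise the charge growing between two neutral partners. It expected a late transition state for that reason. The forecaster judged N2 to be a weak nucleophile. It reasoned that the second ring nitrogen and the bromo group would pull density from the lone pair, and that this should raise the barrier. The forecaster thought that the sulfur-containing conjugated substituent para to N2 could delocalise the developing positive charge and recover part of that loss. It expected bromide to be a good leaving group and the small methyl centre to be ideal for displacement. From these points the forecaster inferred a single figure for the barrier. For the geometry, the forecaster reasoned that a late transition state would have C6-Br5 strongly stretched and N2-C6 fairly short. It thought the weak nucleophile would push the transition state slightly later.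

The origin of the energies and coordinates is OrbMol v2, which is a neural network potential. Gas-phase free energy (298 K and 1 atm, Grimme's treatment of low modes) is meant, counted from the partners' complex, if nothing else is said. For this step the calculation gives a barrier of 35.9 kcal/mol. The blind forecast of 27.0 kcal/mol for the barrier turned out 8.9 kcal/mol too low. The path started from one initial conformer.

Now the three reacting atoms, which show an angle N2-C6-Br5 of 180° at the transition state. Charges and Wiberg bond orders stem from GFN2-xTB. The two changing bonds appear as N2-C6 with a bond order of 0.47 in the transition structure, beside C6-Br5 with a bond order of 0.45.

The distances come next. The new bond has N2-C6 measuring 1.50 Å at the product end of the path, and the computed saddle point shows N2-C6 measuring 1.87 Å at the saddle point. The guess of 1.98 Å for N2-C6 was 0.11 Å too long. The bond to bromine has C6-Br5 at 1.94 Å at the path's reactant end, and the saddle point has C6-Br5 of length 2.52 Å at the transition state. The guess of 2.52 Å for C6-Br5 was right to the printed digit. The potential stands in for ωB97M-V/def2-TZVPD.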